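Read from the structures as drawn, `CC/[CH:9]=[N+:4](/C)[O-:3].C[C:2]([N+](=O)[O-])=[CH2:7]>>CC[C@H:9]1[N:4](C)[O:3][CH2:7][C@:2]1(C)[N+](=O)[O-]` sets an ethyl group and a hydrogen on C9, a methyl group and the oxygen O3 on N4, a methyl group and a nitro group on C2, and two hydrogens on C7, the methylene end of the alkene. The step drawn here, read from left to right, is a 1,3-dipolar cycloaddition of a nitrone to an alkene. The nitrone supplies three reacting atoms in an open chain, C9, N4 and O3: C9 is double-bonded to N4, N4 bears a formal positive charge and O3 a formal negative charge. The alkene supplies two reacting atoms, C2 and C7, joined by a double bond; C2 bears no hydrogen. The nitro group stands directly on C2 and is drawn with the same bonds on both sides of the arrow. Two bonds form: C9-C2 joins the carbon end of the nitrone to the alkene carbon that carries the nitro group, and O3-C7 joins the oxygen end of the nitrone to the methylene end. C9-N4 drops to a single bond, and C2-C7 drops to a single bond. N4-O3 is drawn as a single bond on both sides of the arrow. The transition state of this step is endo, and at it the reacting atoms form a ring of five atoms. The product holds one new ring of five atoms, with N4 and O3 formally neutral; the ethyl group on C9 and the methyl and nitro groups on C2 now stand on ring carbons, and C9 and C2 are drawn with a defined configuration. The geometries come from B3LYP-D3(BJ)/def2-SVP; the barriers, electronic energies in the gas phase, count from the separated molecules. 3.6 kcal/mol at B3LYP-D3(BJ)/def2-SVP, 8.8 kcal/mol at ωB97M-V/def2-TZVP: this step's barrier moves by +5.2 kcal/mol between the two. The 299 steps of its class computed alike show +5.3 kcal/mol in the median for that change, eight of ten between +4.1 kcal/mol and +6.8 kcal/mol: this step lies inside that span. In eight of ten or more of these steps the class's median, added to the barrier at B3LYP-D3(BJ)/def2-SVP, gave the barrier at ωB97M-V/def2-TZVP to within 1.5 kcal/mol: on a next step of the class computed alike allow for that much. For this step the sum is 8.9 kcal/mol and the barrier at ωB97M-V/def2-TZVP 8.8 kcal/mol: 0.1 kcal/mol apart, within the allowance.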